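`C1CC(CC1)[NH:6][C:8]([C@H:7]1[N:1]([CH2:5][C@H](NC(c2ccccc2)=O)C1)[C:2]([CH2:9]N)=[O:4])=[O:3]`

An aminoacetyl group ends at the carbonyl carbon C2, and a ring holds the nitrogen N1 between C5 and C7, with a benzoylamino group on the ring and a cyclopentyl amide attached to C7 through C8. Those neighbours frame your one-line question: how much does it cost to turn this bond?

Here is the whole molecule: `C1CC(CC1)[NH:6][C:8]([C@H:7]1[N:1]([CH2:5][C@H](NC(c2ccccc2)=O)C1)[C:2]([CH2:9]N)=[O:4])=[O:3]`

The moving part is C2-N1, the link between the aminoacetyl carbonyl and the ring. The motion is a rotation about the bond from carbon to nitrogen of a tertiary amide. In the first minimum C7 stands on the side of O4, and in the second minimum C5 does. The source of both geometries and energies is OrbMol v2, a neural network potential.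

The forecaster read the start as the usual trans peptide form and the end as the cis form. In the gas phase, the forecaster reasoned, the start gained from a compact hydrogen-bonded ring in which H6 reached O4, and rotation broke that contact. The end lost it, yet the free amine on C9 sat nearer the ring alpha side and could donate weakly to O3, recovering part of the loss, while strain between C9 and C7 stayed modest because C9 was an unbranched methylene. The barrier was taken to come mainly from losing nitrogen-to-carbonyl resonance. The forecaster supposed that the nitrogen pyramidalized at the saddle and that its exposed lone pair accepted a hydrogen bond from H6, offsetting part of the cost, while giving up the start's hydrogen bond to O4 pushed the other way. The axis, in this thinking, stretched as its double-bond character disappeared.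

Take the energies first. The zero is the starting form, in gas-phase electronic energy. The turn meets an 18.7 kcal/mol barrier, with a barrier of 15.0 kcal/mol for the way back. The path was traced from one initial conformer. The guess of 17.0 kcal/mol for the barrier was 1.7 kcal/mol too low. Counted from the start, the final form is 3.7 kcal/mol higher. On end minus start the forecaster gave 2.5 kcal/mol, which is 1.2 kcal/mol too low. The potential imitates ωB97M-V/def2-TZVPD.

Now trace the atoms, starting at the axis itself. C2-N1 runs from 1.35 Å in the first minimum to 1.44 Å at the saddle point and to 1.36 Å in the second minimum. For the axis at the transition state the guess, 1.44 Å, equals what was computed. In the first minimum the total of the bond angles around N1 is 359°, at the saddle point about 335°, in the second minimum 360°. Just one of the two paths over the top was followed. Next come the two ring carbons bonded to N1. The dihedral angle O4-C2-N1-C5 goes from about 175° in the first minimum to 62° at the saddle point and to about -5° in the second minimum. The torsion O4-C2-N1-C7 reads -62° in the transition state, against about 5° in the first minimum and about 180° in the second minimum. At the transition state C7 and C5 straddle the carbonyl plane and lean toward O4. Then take the carbonyl carbon and its other bonds. C2-O4 reads 1.20 Å at the transition state, against 1.23 Å in the first minimum and 1.22 Å in the second minimum. C2-C9 is 1.52 Å in the first minimum, 1.51 Å at the saddle point and 1.53 Å in the second minimum. Last, follow the side chain on C7. C7-C8 turns as well on the way. The torsion N1-C7-C8-O3 reads 179° in the transition structure, against about -110° in the first minimum and about 175° in the second minimum. H6···O4 passes from 2.0 Å through 4.2 Å in the transition structure to 3.4 Å.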